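The question is this: for the step `CC[C:3]#[N+:5][N-:9]c1ccccc1.C[C:4]#[CH:6]>>CC[c:3]1[n:5][n:9](-c2ccccc2)[cH:6][c:4]1C`, how high is the barrier at each of three levels of theory, and how far do the numbers differ from level to level?

Two bonds have to be made, C3-C4 and N9-C6, and no bond is drawn as breaking. C3-N5 is drawn as a triple bond on the left and as a ring bond on the right, and C4-C6 is drawn the same way. On the left, N5 carries the positive formal charge and N9 the negative one, C3 bears the ethyl group and N9 bears the phenyl group. In the second molecule, C4 bears the methyl group and C6 bears a hydrogen. The drawn product is a five-membered ring of C3, N5, N9, C6 and C4, with the ethyl, phenyl and methyl groups still on C3, N9 and C4. As drawn, from left to right, this step is a 1,3-dipolar cycloaddition of a nitrile imine to an alkyne.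

The saddle point of this step and the minima on both sides were optimised at B3LYP-D3(BJ)/def2-SVP. Every other level here is a single point on those geometries. Three questions are open. How high is the saddle point at the level of the optimisation? What barrier does each single point give? How far does each single-point barrier lie from the barrier of the optimisation?

Unless something else is named, an energy here is an electronic energy at B3LYP-D3(BJ)/def2-SVP in the gas phase, and a barrier is counted from the separated molecules. For the optimised saddle point, the calculation finds a barrier of 6.2 kcal/mol in electronic energy above the separated molecules at B3LYP-D3(BJ)/def2-SVP in the gas phase. A single point on those geometries gives a barrier of 9.8 kcal/mol in electronic energy above the separated molecules at ωB97X-D/6-311+G(d,p)//B3LYP-D3(BJ)/def2-SVP in the gas phase. The remaining single point returns a barrier of 11.2 kcal/mol in electronic energy above the separated molecules at ωB97X-D/def2-TZVP//B3LYP-D3(BJ)/def2-SVP in the gas phase.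

Now the step as a whole, from the two molecules on the left to the ring on the right. The optimised minima have a reaction energy of -104.6 kcal/mol in electronic energy between the separate, relaxed molecules of the two sides at B3LYP-D3(BJ)/def2-SVP in the gas phase. The first single point comes out with a reaction energy of -106.3 kcal/mol in electronic energy between the separate, relaxed molecules of the two sides at ωB97X-D/6-311+G(d,p)//B3LYP-D3(BJ)/def2-SVP in the gas phase. The second comes out with a reaction energy of -105.4 kcal/mol in electronic energy between the separate, relaxed molecules of the two sides at ωB97X-D/def2-TZVP//B3LYP-D3(BJ)/def2-SVP in the gas phase.

Back to the saddle point, and to the distance between levels. In electronic energy in the gas phase, the change from B3LYP-D3(BJ)/def2-SVP to ωB97X-D/6-311+G(d,p)//B3LYP-D3(BJ)/def2-SVP raises the barrier, counted from the separated molecules, by 3.6 kcal/mol. For the remaining level, in electronic energy in the gas phase, the change from B3LYP-D3(BJ)/def2-SVP to ωB97X-D/def2-TZVP//B3LYP-D3(BJ)/def2-SVP raises the barrier, counted from the separated molecules, by 5.0 kcal/mol.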